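The groups at the reacting atoms can be read straight from the drawing: `C[Si](C)(C)O[C@H]1C[C@@H:9]2[N:3]=[N:6][C@@:8]1(C)[N:7]=[N:1]2>>C[Si](C)(C)O[C@H]1C[CH:9]=[N:3][N:6]=[C:8]1C.[N:1]#[N:7]`. As drawn, from left to right, this step is a retro-Diels-Alder loss of dinitrogen from the bicyclic adduct of an azine and an alkene. The reactant `C[Si](C)(C)O[C@H]1C[C@H:9]2[N:1]=[N:7][C@:8]1(C)[N:6]=[N:3]2` is a bicyclic compound with two bridgehead carbons, C8 and C9, joined by three bridges of two atoms each. One bridge is the pair N3 and N6, double-bonded to each other, and a second is the pair N7 and N1, also double-bonded. The third is a two-carbon chain made of a methylene and a carbon that bears a trimethylsilyloxy group. C8 carries a methyl group and is bonded to the oxygen-bearing carbon of that chain, and its nitrogen neighbours are N6 and N7. C9 carries a hydrogen and is bonded to the methylene, and its nitrogen neighbours are N3 and N1. Two bonds break, C8-N7 and N1-C9, and N7-N1 leaves as the triple bond of dinitrogen, `N#N`. The other product, `C[C:8]1=[N:6][N:3]=[CH:9]C[C@@H]1O[Si](C)(C)C`, is a six-membered ring: C8-N6 and C9-N3 rise to double bonds, and N3-N6 drops to a single bond. C8 now bears its methyl group on one carbon-nitrogen double bond, and C9 its hydrogen on the other. Counted from the reactant at its lowest located minimum: electronic energies, gas phase, geometries from B3LYP-D3(BJ)/def2-SVP throughout. At M06-2X/def2-TZVP this step's barrier is 10.4 kcal/mol, at ωB97M-V/def2-TZVP 11.8 kcal/mol: a move by +1.4 kcal/mol. The 376 steps of its class computed alike show +1.3 kcal/mol in the median for that change, eight of ten between +1.2 kcal/mol and +1.5 kcal/mol: this step lies inside that span. Take the barrier at M06-2X/def2-TZVP of a next step computed alike and add the median of its class; the barrier at ωB97M-V/def2-TZVP should lie within 0.2 kcal/mol of that: in the class itself that held for eight of ten or more of the steps. 1.4 kcal/mol is this step's miss with nothing added, 0.1 kcal/mol its miss with the median added (10.4 kcal/mol gives 11.7 kcal/mol, against 11.8 kcal/mol at ωB97M-V/def2-TZVP); the second is within the allowance. This step is one of the 376 steps counted.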